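The account starts with the structures as they are drawn, and with what is attached at each atom that takes part: `COc1ccc([C-:7]([CH:9]=[CH2:4])[N+:8]#[C:5]C)cc1>>COc1ccc([C:7]2=[CH:9][CH2:4][C:5](C)=[N:8]2)cc1`. The step drawn here, read from left to right, is a 1,5-electrocyclisation of a C-vinyl nitrile ylide.

The reactant has an open chain of five heavy atoms, running C4, C9, C7, N8, C5 in that order. Formal charges sit on two neighbouring atoms of this chain: a negative charge on C7 and a positive charge on N8. C7 bears no hydrogen, and its three neighbours are C9, N8 and a carbon of a benzene ring. That ring stands outside the chain and carries a methoxy group para to C7. C9 bears one hydrogen and is joined to C4 by a double bond. C4 is the methylene end of the vinyl group and bears two hydrogens. On the other side of C7, N8 is joined to C5 by a triple bond, and C5 bears a methyl group as its one substituent. Neither N8 nor C5 bears a hydrogen.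

One bond forms in the step as drawn: C5-C4, between the two ends of the chain. No bond breaks. Three other bonds are drawn differently on the two sides. C7-C9 rises to a double bond, C9-C4 drops to a single bond, and C5-N8, a triple bond in the reactant, is a double bond in the product. C7-N8 is drawn as a single bond on both sides.

The product is a neutral molecule with a new five-membered ring of C7, C9, C4, C5 and N8, and it carries no formal charges. In it C4 is a methylene carbon bonded to both C9 and C5.

Counted from the reactant at its lowest located minimum; in this class one molecule passes through the saddle point; all at B3LYP-D3(BJ)/def2-SVP, geometries and harmonic frequencies too, as an ideal gas at 298.15 K and 1 atm. Added here are the changes in zero-point energy and thermal enthalpy and the entropy term, which is minus the temperature times the change in entropy. In electronic energy 11.3 kcal/mol, in free energy 12.0 kcal/mol: this reaction's correction comes to +0.7 kcal/mol. One molecule keeps its translation and nearly all its rotation: the entropy term alone comes to +1.9 kcal/mol. 66 reactions counted for the class: a median correction of +0.7 kcal/mol, four in five between -0.2 kcal/mol and +1.0 kcal/mol; here it lies inside that range. Adding 0.7 kcal/mol to the electronic barrier of each of these reactions gave the one in free energy to within 0.9 kcal/mol in at least four cases in five: the margin to keep. 11.3 kcal/mol plus 0.7 kcal/mol makes 12.0 kcal/mol; computed: 12.0 kcal/mol; the gap, 0.0 kcal/mol, lies inside the margin.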